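The forecaster thought first of the six-membered ring and the nitrogen-nitrogen double bond inside it. The drawing to reason from is `C[C:4]1=[C:6](c2ccc(Br)cc2)[CH2:8][N:7]=[N:1][CH2:2]1>>C[C:4]([C:6](c1ccc(Br)cc1)=[CH2:8])=[CH2:2].[N:7]#[N:1]`. Read atom by atom, the ring runs C4, C6, C8, N7, N1, C2 and back to C4. C4 and C6 share the ring's carbon-carbon double bond; C4 carries a methyl group and C6 carries a bromophenyl group. C8 and C2 are the two methylene carbons, each joined to one nitrogen. As drawn, from left to right, this step is a retro-Diels-Alder loss of dinitrogen from a 3,6-dihydropyridazine to a diene. Two bonds break: C8-N7 and C2-N1. N1 and N7 leave as dinitrogen, and C8 and C2 end up as the methylene ends of the diene.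

What has to be settled from the drawing alone? Three things: how the transition state looks, how long the two breaking bonds are there, and how high the barrier stands. The forecaster reasoned that the very stable nitrogen molecule and the conjugated diene should make the step strongly exergonic. It concluded that the transition state should come early on the path. The forecaster judged the two carbon-nitrogen bonds chemically similar and expected each to be stretched only in part at that point. It argued that C8-N7 should be the longer of the two because the side next to the aryl-bearing carbon would better support delocalised charge or radical character, a premise that is probably mistaken, since such character can spread into the aryl group from C2 but not from C8. The forecaster reasoned that the aryl group should also stabilise the developing diene character and lower the barrier slightly. The forecaster guessed one figure for the barrier on that footing.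

So to the calculation, and to the plainest question: how many stages lie between the two ends? The path has a single stage. The saddle point carries a single imaginary frequency of 542i cm-1. What moves in that mode? Of the stretching of the two breaking bonds in the imaginary mode, C8-N7 makes up 48%.

How far apart are the atoms at that point? C8 is joined to C6, the carbon with the bromophenyl group. The computed structures show a C8-N7 distance of 1.49 Å at the reactant end of the path and a C8-N7 distance of 1.80 Å at the transition state. The forecast of 2.10 Å for C8-N7 was 0.30 Å too long. Now C2-N1, on the side of the methyl-bearing C4. The optimised geometries give a C2-N1 distance of 1.50 Å at the reactant end of the path, then a C2-N1 distance of 1.90 Å at the transition state. The forecast of 2.05 Å for C2-N1 was 0.15 Å too long, which counts as a hit. Set beside each other, C8-N7 at the transition state, 1.80 Å, is shorter than C2-N1, 1.90 Å. The guess that C8-N7 would be the longer of the two does not hold.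

Distances alone leave a question open, so a second measure comes in. Bond orders are Wiberg bond orders in the IAO basis and charges are IAO charges, at B3LYP-D3(BJ)/def2-SVP. The saddle point has a bond order of 0.61 for C8-N7 at the transition state and a bond order of 0.55 for C2-N1. The same structure has a bond order of 1.25 for C8-C6 and a bond order of 1.31 for C4-C2. Beside them stand a bond order of 1.47 for C6-C4 and a bond order of 2.36 for N1-N7.

How far have the two breaking bonds come by then? C8-N7 stands at 37% of its change in bond order, and C2-N1 stands at 43% of its change in bond order. The two breaking bonds have made 40% of their change in bond order on average. The blind forecast that the transition state would be early does not hold: this is a central transition state.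

Two energies remain, the one between the ends of the path and the one up to the saddle point. Barriers are counted from the minimum at the reactant end of the path; unless something else is named they are given in free energy (harmonic, 1 M), in the gas phase, at ωB97M-V/def2-TZVP//B3LYP-D3(BJ)/def2-SVP. For the whole step the calculation gives a -44.2 kcal/mol reaction energy in free energy (harmonic, 1 M) between the minima at the two ends of the path at ωB97M-V/def2-TZVP//B3LYP-D3(BJ)/def2-SVP in the gas phase. The climb to the saddle point comes out as a 12.8 kcal/mol barrier in free energy (harmonic, 1 M) above the minimum at the reactant end of the path at ωB97M-V/def2-TZVP//B3LYP-D3(BJ)/def2-SVP in the gas phase. The blind forecast of 33.0 kcal/mol for the barrier in free energy (harmonic, 1 M) above the minimum at the reactant end of the path at ωB97M-V/def2-TZVP//B3LYP-D3(BJ)/def2-SVP in the gas phase was 20.2 kcal/mol too high.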